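`CC(C)O[C:4](=[O:5])[CH:2]=[C:10]=[O:7].FC(F)(F)[C:6](C(F)(F)F)=[O:1]>>CC(C)O[C:4]1=[CH:2][C:10](=[O:7])[O:1][C:6](C(F)(F)F)(C(F)(F)F)[O:5]1`

`FC(F)(F)[C:4]([CH:2]=[C:10]=[O:7])=[O:5].FC(F)(F)[C:6](C(F)(F)F)=[O:1]>>FC(F)(F)[C:4]1=[CH:2][C:10](=[O:7])[O:1][C:6](C(F)(F)F)(C(F)(F)F)[O:5]1`

The two reactions shown share their class: either one, taken from left to right as drawn, is a [4+2] cycloaddition of an alpha-oxoketene with a carbonyl compound to a 1,3-dioxin-4-one.

The single change between the two structures is the group on C4: the isopropoxy member has an isopropoxy group there, bound through its oxygen, and the trifluoromethyl member has a trifluoromethyl group, bound through its carbon. The left-hand side of each reaction holds two separate molecules. One is the alpha-oxoketene, an open chain in which C4 carries a double bond to O5 and a single bond to C2, C2 carries a double bond to C10, and C10 carries a double bond to O7. The other is the carbonyl compound, the same molecule in both members, with a double bond between C6 and O1. The right-hand side holds one molecule, which has a six-membered ring. That ring runs through C4, C2, C10, O1, C6 and O5, and O5 closes it back onto C4. Two bonds form: O5-C6 and C10-O1. O5-C4 drops to a single bond, C2-C10 drops to a single bond, and C6-O1 drops to a single bond, so each of these atom pairs stays joined. C4-C2 rises to a double bond. The changed group is therefore bound directly to an atom whose bonds change: on the left-hand side to C4 of the open chain, and on the right-hand side to C4 of the ring, between O5 and C2.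

For both members the reaction energy is taken between the separate, relaxed molecules of the two sides, right-hand side less left-hand side; what is compared throughout is the electronic reaction energy in the gas phase; lower means further towards the negative; at 1.0 kcal/mol or less apart, two reaction energies are too close to call; the structures of reactants and products were optimised once, at B3LYP-D3(BJ)/def2-SVP, and both levels use them.

The isopropoxy member's reaction energy at B3LYP/def2-SVP amounts to -16.4 kcal/mol, the trifluoromethyl member's to -25.5 kcal/mol; the difference comes to 9.1 kcal/mol, and the lower value belongs to the trifluoromethyl member.

Taken at B3LYP-D3(BJ)/def2-SVP, the reaction energy is -23.6 kcal/mol in the isopropoxy member's case and -32.2 kcal/mol in the trifluoromethyl member's, so that the trifluoromethyl member lies 8.6 kcal/mol lower.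

The trifluoromethyl member's reaction energy less the isopropoxy member's equals the energy of an exchange on paper, in which the trifluoromethyl member's reaction runs forwards and the isopropoxy member's backwards.

The shifts from B3LYP/def2-SVP to B3LYP-D3(BJ)/def2-SVP are -7.2 kcal/mol (the isopropoxy member) and -6.7 kcal/mol (the trifluoromethyl member); the difference was -9.1 kcal/mol and becomes -8.6 kcal/mol: a change of 0.5 kcal/mol.

From 468 reactions of this class 824 pairs were formed and counted: by size, reaction energies shift by 5.6 kcal/mol in the median and differences change by 0.5 kcal/mol; eight in ten differences change by no more than 1.1 kcal/mol; of 568 pairs with a lower member at B3LYP/def2-SVP, that member is still the lower at B3LYP-D3(BJ)/def2-SVP in 499, the other one in 1, and the call is too close in 68; this pair is part of that count.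

For one more pair from the class, the difference at B3LYP/def2-SVP serves as the estimate at B3LYP-D3(BJ)/def2-SVP, to within 1.1 kcal/mol eight times out of ten; in 499 of the 568 ranked pairs the lower member stays the same; for a single reaction energy the median shift is 5.6 kcal/mol, two times the difference's 0.5 kcal/mol or more; the 1.1 kcal/mol reflects how the differences scatter, not how accurate either level is.

In this pair the difference changes by 0.5 kcal/mol, within the rule's 1.1 kcal/mol; the trifluoromethyl member stays the lower member, at B3LYP/def2-SVP and at B3LYP-D3(BJ)/def2-SVP.

How often such an estimate holds was counted on some computed cases of the class; for further cases it may hold less often.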